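The first partner, `[CH2:4]=[CH:7]/[CH:8]=[CH:9]/SC`, is a four-carbon chain of alternating double and single bonds. A methylthio group sits on C9 at one end, and the other end, C4, is an unsubstituted methylene carbon. The second partner, `[CH2:2]=[CH:5]C(=O)N(C)C`, has one carbon-carbon double bond, C5-C2. The carbonyl carbon of a dimethylamide group is attached to C5, while C2 is a methylene end. The labelled equation `CS/[CH:9]=[CH:8]/[CH:7]=[CH2:4].CN(C)C(=O)[CH:5]=[CH2:2]>>CS[C@H:9]1[CH:8]=[CH:7][CH2:4][C@H:5](C(=O)N(C)C)[CH2:2]1` tells which ends meet. C4-C5 forms and C9-C2 forms, so the sulfur-bearing carbon is joined to the methylene end of the amide partner, and the amide-bearing carbon to the methylene end of the sulfide partner. In the same step C4-C7 drops to a single bond, C8-C9 drops to a single bond and C5-C2 drops to a single bond, while C7-C8 rises to a double bond. The product `CS[C@H:9]1[CH:8]=[CH:7][CH2:4][C@H:5](C(=O)N(C)C)[CH2:2]1` is a cyclohexene that carries the two substituents on ring carbons separated by C2. At the saddle point the reacting atoms form a ring of six atoms; the approach is exo and the four-carbon chain is s-cis. The saddle point and the minima on both sides were optimised at B3LYP-D3(BJ)/def2-SVP, and every other level enters as a single point on those structures. How high is the barrier at the level of the geometries, what does each of the other levels give for it, and which way does each shift go? For what follows, energies are given in electronic energy at B3LYP-D3(BJ)/def2-SVP in the gas phase, unless something else is named, and a barrier is counted from the separated molecules. The optimisation level yields a barrier in electronic energy above the separated molecules at B3LYP-D3(BJ)/def2-SVP in the gas phase that comes to 9.5 kcal/mol. The accompanying energy change is a reaction energy of -45.3 kcal/mol in electronic energy between the separate, relaxed molecules of the two sides at B3LYP-D3(BJ)/def2-SVP in the gas phase. The basis set is exchanged next, with the result a barrier in electronic energy above the separated molecules at B3LYP-D3(BJ)/def2-TZVP//B3LYP-D3(BJ)/def2-SVP in the gas phase that comes to 13.9 kcal/mol. Against the geometry's own level, in electronic energy in the gas phase, the change from B3LYP-D3(BJ)/def2-SVP to B3LYP-D3(BJ)/def2-TZVP//B3LYP-D3(BJ)/def2-SVP raises the barrier, counted from the separated molecules, by 4.4 kcal/mol. With the original basis set and another functional, the computed value is a barrier in electronic energy above the separated molecules at PBE0-D3(BJ)/def2-SVP//B3LYP-D3(BJ)/def2-SVP in the gas phase that comes to 7.3 kcal/mol. Here in electronic energy in the gas phase, the change from B3LYP-D3(BJ)/def2-SVP to PBE0-D3(BJ)/def2-SVP//B3LYP-D3(BJ)/def2-SVP lowers the barrier, counted from the separated molecules, by 2.2 kcal/mol. Two range-separated levels remain. One of them gives a barrier in electronic energy above the separated molecules at ωB97X-D/def2-TZVP//B3LYP-D3(BJ)/def2-SVP in the gas phase that comes to 17.5 kcal/mol. For this level, in electronic energy in the gas phase, the change from B3LYP-D3(BJ)/def2-SVP to ωB97X-D/def2-TZVP//B3LYP-D3(BJ)/def2-SVP raises the barrier, counted from the separated molecules, by 8.0 kcal/mol. The other one leads to a barrier in electronic energy above the separated molecules at ωB97M-V/def2-TZVP//B3LYP-D3(BJ)/def2-SVP in the gas phase that comes to 15.7 kcal/mol. For this final entry, in electronic energy in the gas phase, the change from B3LYP-D3(BJ)/def2-SVP to ωB97M-V/def2-TZVP//B3LYP-D3(BJ)/def2-SVP raises the barrier, counted from the separated molecules, by 6.2 kcal/mol.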